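The path starts from the minimum of the aldehyde `C/C(=C\C=O)C1CCCC1`, and the step as drawn runs `C1CCC(/[C:3]([CH3:5])=[CH:1]/[CH:9]=[O:7])C1>>C1CCC([C:3](=[CH2:5])/[CH:1]=[CH:9]\[OH:7])C1`. The step drawn here, read from left to right, is a [1,5] sigmatropic shift of hydrogen from a methyl group, cis to the carbonyl group, to the oxygen of an enone or enal, giving a dienol.

In the labelled reactant, C3 carries three groups: a saturated ring, the methyl carbon C5, and a double bond to C1. C1 is joined to the carbonyl carbon C9, and C9 is double-bonded to O7. C5 and C9 stand cis across the C3-C1 double bond. The atoms H5, C5, C3, C1, C9 and O7 therefore make up one connected chain, with the moving hydrogen at one end and the receiving oxygen at the other. C5 carries three hydrogens in the reactant and two in the product, while O7 carries none in the reactant and one in the product. C3 bears no hydrogen in either drawing, and C1 and C9 each keep one. The saturated five-membered ring stays as drawn on both sides of the arrow, and both ends of the step are neutral.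

A comparison of the two drawings gives the bonds that change. H5-O7 forms and H5-C5 breaks. C5-C3 rises to a double bond, and C3-C1 drops to a single bond. C1-C9 rises to a double bond, and C9-O7 drops to a single bond. In the product, C5 is a terminal methylene carbon, O7 belongs to a hydroxyl group, and C3 and O7 stand cis across C1-C9.

The path itself comes next. What follows is electronic energy at B3LYP-D3(BJ)/def2-SVP in the gas phase wherever nothing else is named, with each barrier counted from the minimum at the reactant end of the path. The bond orders are of Wiberg's kind, in the IAO basis and the charges are IAO charges.

Attention goes to H5 and its two partners, C5 and O7: once 26% of the stretch of the path in which the bonds change lies behind, the electronic energy at B3LYP-D3(BJ)/def2-SVP in the gas phase has come to 18.0 kcal/mol above the minimum at the reactant end of the path; H5-O7 measures 1.56 Å (bond order 0.14), H5-C5 measures 1.14 Å (0.76).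

Where does the transition state lie on this stretch? 45% of the stretch of the path in which the bonds change lies before the transition state.

How high is that saddle point? The calculation gives the step a 26.6 kcal/mol barrier above the minimum at the reactant end of the path, in electronic energy at B3LYP-D3(BJ)/def2-SVP in the gas phase. The same saddle point carries a 29.1 kcal/mol barrier above the minimum at the reactant end of the path, in electronic energy at ωB97M-V/def2-TZVP//B3LYP-D3(BJ)/def2-SVP in the gas phase.

How far have the forming and breaking bonds come at the saddle point? Early or late is judged here by the bond orders: on average the two forming and breaking bonds have come 52% of their way at the transition state (early under 40%, late over 60%), which makes it central; the place on the way, in per cent of the stretch, is a second measure. Along the path the bonds change in one stage.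

Then H5-O7 and H5-C5 come back into view: once 98% of the stretch of the path in which the bonds change lies behind, the electronic energy at B3LYP-D3(BJ)/def2-SVP in the gas phase has come to 12.7 kcal/mol above the minimum at the reactant end of the path; H5-O7 measures 0.98 Å (bond order 0.77), H5-C5 measures 1.90 Å (0.07).

At 98% of that stretch the path is not yet at its end: the energy there lies 3.1 kcal/mol above the minimum at the product end of the path. The calculation finds a 9.6 kcal/mol reaction energy between the minima at the two ends of the path, in electronic energy at B3LYP-D3(BJ)/def2-SVP in the gas phase.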